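Five reacting atoms form the ring in which the bonds change in `COC(=O)C[N+:4](=[CH2:7])[O-:5].Fc1ccccc1[C:2]#[CH:9]>>COC(=O)C[N:4]1[CH2:7][C:2](c2ccccc2F)=[CH:9][O:5]1`: C7, N4 and O5 belong to the nitrone, C2 and C9 to the alkyne. As drawn, from left to right, this step is a 1,3-dipolar cycloaddition of a nitrone to an alkyne. Two bonds form, C7-C2 and O5-C9. C7-N4 drops to a single bond, and C2-C9 drops to a double bond. C2 carries the fluorophenyl group, C9 its hydrogen and N4 the side chain with the ester group, and all three stay attached in the product.

One saddle point separates the two ends of this step. What number belongs to it? From which starting point is that number counted, how far does it move when the energy method changes over fixed structures, and what does a surrounding medium do to it?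

Throughout what follows, the level is ωB97M-V/def2-TZVP//B3LYP-D3(BJ)/def2-SVP in the gas phase, the energies are given in electronic energy and a barrier is counted from the separated molecules, unless something else is named. For this saddle point the calculation gives an 11.1 kcal/mol barrier in electronic energy above the separated molecules at ωB97M-V/def2-TZVP//B3LYP-D3(BJ)/def2-SVP in the gas phase.

The separated molecules are one possible zero. The two partners also meet in a complex at the reactant end of the path, a minimum that serves as a starting point of its own. Taking that minimum as the zero, the same saddle point carries a 16.8 kcal/mol barrier in electronic energy above the complex of the two partners at ωB97M-V/def2-TZVP//B3LYP-D3(BJ)/def2-SVP in the gas phase. How far apart do the two zeros lie? Counted from the complex of the two partners the barrier in electronic energy at B3LYP-D3(BJ)/def2-SVP in the gas phase is 9.2 kcal/mol higher than counted from the separated molecules. The depth of the complex is no sharp number here: in a double-zeta basis close partners borrow each other's basis functions, and that lowers both the complex and the transition state by a few kcal/mol against the separated molecules.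

Now the energy method, with the structures held fixed. Across the methods, one set of structures, the saddle point and the minima on both sides as optimised at B3LYP-D3(BJ)/def2-SVP, gives a barrier in electronic energy above the separated molecules in the gas phase of 4.8 kcal/mol at B3LYP-D3(BJ)/def2-SVP, 3.7 kcal/mol at B3LYP-D3(BJ)/6-31G(d), 4.3 kcal/mol at PBE0-D3(BJ)/def2-SVP, 8.4 kcal/mol at ωB97X-D/def2-SVP and 11.1 kcal/mol at ωB97M-V/def2-TZVP. Two of these values can be read against the method of the geometry itself. In electronic energy in the gas phase, the change from B3LYP-D3(BJ)/def2-SVP to PBE0-D3(BJ)/def2-SVP//B3LYP-D3(BJ)/def2-SVP moves the barrier, counted from the separated molecules, by 0.5 kcal/mol: the two values count as about the same. In the second case, in electronic energy in the gas phase, the change from B3LYP-D3(BJ)/def2-SVP to ωB97X-D/def2-SVP//B3LYP-D3(BJ)/def2-SVP raises the barrier, counted from the separated molecules, by 3.6 kcal/mol.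

Last comes the medium, in two continuum treatments of each of two solvents. At B3LYP-D3(BJ)/def2-SVP, in electronic energy, a conductor-like polarizable continuum model of toluene in place of the gas phase raises the barrier, counted from the separated molecules, by 2.2 kcal/mol, and at B3LYP-D3(BJ)/def2-SVP, in electronic energy, the SMD (solvation model based on density) continuum model of toluene in place of the gas phase raises the barrier, counted from the separated molecules, by 2.3 kcal/mol. At B3LYP-D3(BJ)/def2-SVP, in electronic energy, a conductor-like polarizable continuum model of acetonitrile in place of the gas phase raises the barrier, counted from the separated molecules, by 4.1 kcal/mol, and at B3LYP-D3(BJ)/def2-SVP, in electronic energy, the SMD (solvation model based on density) continuum model of acetonitrile in place of the gas phase raises the barrier, counted from the separated molecules, by 3.6 kcal/mol.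

Where does the step lead? The path also shows a reaction energy that comes to -47.6 kcal/mol in electronic energy between the minima at the two ends of the path at B3LYP-D3(BJ)/def2-SVP in the gas phase. The step ends on a reaction energy that comes to -49.3 kcal/mol in electronic energy between the minima at the two ends of the path at ωB97M-V/def2-TZVP//B3LYP-D3(BJ)/def2-SVP in the gas phase.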